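`C[CH2:4][OH:6].COC(=O)C[C@H](C)[CH:7]=[O:1]>>C[CH:4]=[O:6].COC(=O)C[C@H](C)[CH2:7][OH:1]`

`C[CH2:4][OH:6].C[C@@H](OC(F)(F)F)[CH:7]=[O:1]>>C[CH:4]=[O:6].C[C@@H](OC(F)(F)F)[CH2:7][OH:1]`

Taken from left to right as drawn, the one reaction is an uncatalysed transfer of two hydrogens from an alcohol to a carbonyl group and so is the other.

Notes on the drawings. Shared by both reactions: the alcohol `C[CH2:4][OH:6]` stands on the left-hand side and the aldehyde `C[CH:4]=[O:6]` on the right-hand side, and the reacting atoms carry the same labels throughout. The other left-hand molecule is also an aldehyde: `COC(=O)C[C@H](C)[CH:7]=[O:1]` in the (methoxycarbonyl)methyl member, `C[C@H]([CH:7]=[O:1])OC(F)(F)F` in the trifluoromethoxy member. Its carbonyl carbon is C7 and its carbonyl oxygen is O1. On the right-hand side this molecule has become a primary alcohol: `COC(=O)C[C@H](C)[CH2:7][OH:1]` in the (methoxycarbonyl)methyl member, `C[C@H]([CH2:7][OH:1])OC(F)(F)F` in the trifluoromethoxy member. Two bonds form, H4-C7 and H6-O1, and two break, H4-C4 and O6-H6. C4-O6 rises to a double bond, and C7-O1 drops to a single bond. The one group that changes stands on the carbon next to C7: a (methoxycarbonyl)methyl group, attached through its methylene carbon, in the one member; a trifluoromethoxy group, attached through its oxygen, in the other. That carbon is next to C7 on both sides of each reaction, and the group stands on none of the atoms whose bonds change.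

Neither the kind of energy nor the level changes: each number is an electronic reaction energy at B3LYP-D3(BJ)/def2-SVP; a reaction energy is, for both members, the difference between the separate, relaxed molecules of the two sides, left-hand side subtracted from right-hand side; in the solvent model no structure is relaxed again: reactants and products stand as optimised in the gas phase; lower means more negative or less positive, and a lower member is named only where the two differ by more than 1.0 kcal/mol.

The (methoxycarbonyl)methyl member has a reaction energy of -3.4 kcal/mol in the gas phase, the trifluoromethoxy member one of -5.4 kcal/mol, so that the trifluoromethoxy member lies 2.0 kcal/mol lower.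

Taken in a conductor-like polarizable continuum model of acetonitrile, the reaction energy is -2.0 kcal/mol in the (methoxycarbonyl)methyl member's case and -5.7 kcal/mol in the trifluoromethoxy member's; the two differ by 3.7 kcal/mol, with the trifluoromethoxy member the lower.

The difference, the trifluoromethoxy member's reaction energy less the (methoxycarbonyl)methyl member's, is itself a reaction energy: that of a formal exchange, the trifluoromethoxy member's reaction run forwards and the (methoxycarbonyl)methyl member's run backwards.

The step from the gas phase to the conductor-like model of acetonitrile changes the reaction energy of the (methoxycarbonyl)methyl member by +1.4 kcal/mol and that of the trifluoromethoxy member by -0.3 kcal/mol; the difference between the two changes by 1.7 kcal/mol, from -2.0 kcal/mol to -3.7 kcal/mol.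

For 242 pairs from 215 reactions of the class, the median shift of a reaction energy is 0.8 kcal/mol in size, the median change of a difference 0.5 kcal/mol; eight in ten differences change by 1.1 kcal/mol or less; a lower member is named in the gas phase in 153 pairs; in the conductor-like model of acetonitrile that member stays lower in 143, gives way in none, and the call is too close in 10; that count includes this pair.

If a further pair from the class is to be judged, carry the difference in the gas phase over unchanged; eight times out of ten the difference in the conductor-like model of acetonitrile lies within 1.1 kcal/mol of that; the ranking is kept in 143 of 153 ranked pairs; for a single reaction energy the median shift is 0.8 kcal/mol, above the difference's 0.5 kcal/mol yet under two times that; the 1.1 kcal/mol reflects how the differences scatter, not how accurate the continuum model is.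

Held against that rule, this pair's difference changes by 1.7 kcal/mol, outside the rule's 1.1 kcal/mol; the ranking is the same both times: the trifluoromethoxy member lies lower in the gas phase and in the conductor-like model of acetonitrile.

How often such an estimate holds was counted on some computed cases of the class; for further cases it may hold less often.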